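`FC(F)(F)[N:6]=[C:4]=[N:7]C(F)(F)F.C[C:9](=[O:5])[OH:8]`

Notes to self, straight from the drawing. A trifluoromethyl group sits on each of the two nitrogens, N6 and N7, of `FC(F)(F)[N:6]=[C:4]=[N:7]C(F)(F)F`, and C4 lies between them with a double bond to each. The labels alone tell N6 from N7: as drawn the two are alike. The other reactant, `C[C:9](=[O:5])[OH:8]`, is acetic acid: a methyl group on C9, O5 as the carbonyl oxygen, O8 as the hydroxyl oxygen carrying H8. Both molecules are drawn neutral, and so is the product. The step as drawn: `FC(F)(F)[N:6]=[C:4]=[N:7]C(F)(F)F.C[C:9](=[O:5])[OH:8]>>C[C:9]([O:5]/[C:4]([NH:6]C(F)(F)F)=[N:7]\C(F)(F)F)=[O:8]`. The step drawn here, read from left to right, is an addition of a carboxylic acid to a carbodiimide over a ring of six, giving the O-acylisourea.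

On the product side stands one molecule, `C[C:9](=[O:8])[O:5]/[C:4](=[N:7]\C(F)(F)F)[NH:6]C(F)(F)F`, holding every atom of both reactants. Two bonds are new there: C4-O5, which ties the acid's O5 to the carbon between the two nitrogens, and N6-H8. One bond is gone: O8-H8. At the acid's carbon the drawn double bond changes partner: O5-C9 drops to a single bond and C9-O8 rises to a double bond. O8 ends as the carbonyl oxygen of an acetyl group, and O5 as the link between C9 and C4. N6-C4 drops to a single bond, and N6 carries the former H8 beside its trifluoromethyl group. C4 ends with N7 as its one doubly bonded nitrogen.

A single level serves throughout, B3LYP-D3(BJ)/def2-SVP in the gas phase, for geometries and harmonic frequencies too; for both reaction energies the reactant side's energy is taken off the product side's: a difference between the separate, relaxed molecules of the two sides; throughout this class two molecules become one; free energies are for ideal gases at 298.15 K, each species at 1 atm. This step has an electronic reaction energy of -24.3 kcal/mol; in free energy it stands at -8.6 kcal/mol: a correction of +15.7 kcal/mol. The entropy term alone comes to +14.0 kcal/mol: the product is one molecule where two moved and turned freely, and that motion is now vibration; beside the entropy term stands +1.7 kcal/mol of zero-point energy and thermal enthalpy. Over 22,021 computed steps of every class in which two molecules become one (up to 28 non-hydrogen atoms), the median correction is +18.1 kcal/mol, four in five from +16.1 kcal/mol to +19.7 kcal/mol; so a step of no known class is estimated by its electronic reaction energy plus 18.1 kcal/mol, with 2.0 kcal/mol as the margin. That count is mostly of cycloadditions, though, and a whole class of any kind can lie outside its margin, often at about 15 kcal/mol. +15.1 kcal/mol is the median correction of 49 counted steps of this one class; four in five of them lie from +14.5 kcal/mol to +16.5 kcal/mol; this step lies inside that range. For a further step of the class: add 15.1 kcal/mol to its electronic reaction energy to obtain the one in free energy; margin 1.4 kcal/mol (how far that range reaches from its median); such a margin covers the correction alone and says nothing of how accurate either reaction energy is. On this step the coarser rule gives -6.2 kcal/mol against -8.6 kcal/mol computed: 2.4 kcal/mol apart, outside the coarser rule's margin of 2.0 kcal/mol. The class's rule yields -24.3 kcal/mol plus 15.1 kcal/mol, that is -9.2 kcal/mol, and leaves 0.6 kcal/mol to the computed -8.6 kcal/mol: inside the class's margin of 1.4 kcal/mol; on this step the class's rule is the closer of the two.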